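For the step below, which bonds change, and what barrier do two calculations on one set of geometries give for it? The reaction as drawn is `FC(F)[C:5]#[N+:2][N-:10][C:8]1=[C:9]([CH3:7])CCC1>>FC(F)/[CH:5]=[N:2]/[N:10]=[C:8]1/CCC[C:9]1=[CH2:7]`. C5 carries a difluoromethyl group and a triple bond to N2, the atom with the formal positive charge. N10 has the formal negative charge and links N2 to C8, a carbon of a five-membered ring. C8 is double-bonded to C9, the ring carbon that carries the methyl group of C7, and H7 is one of the three hydrogens on C7. The step drawn here, read from left to right, is a [1,6] shift of hydrogen from a methyl group, cis to the dipole on the far carbon of the vinyl group, to the nitrile carbon of an N-vinyl nitrile imine, giving an azine. This shift is one of two rival steps of this nitrile imine, and this calculation does not show it to beat the other, ring closure to a 4H-pyrazole. H7-C7 breaks and H7-C5 forms. The six atoms C7, C9, C8, N10, N2 and C5 make up the chain that H7 spans. C9-C8 drops to a single bond, while C7-C9 and C8-N10 each rise to a double bond. In the product, which carries no formal charges, C5 bears the former H7, the difluoromethyl group and a double bond to its nitrogen neighbour, and C7 is a methylene end on the ring. Both barriers are electronic energies in the gas phase, counted from the reactant at its lowest located minimum, on geometries from B3LYP-D3(BJ)/def2-SVP. +1.4 kcal/mol: by so much this step's barrier moves from B3LYP-D3(BJ)/def2-SVP, 25.6 kcal/mol, to B3LYP-D3(BJ)/def2-TZVP, 27.0 kcal/mol. The moves of 99 steps computed alike in its class have the median +0.5 kcal/mol; eight of ten moves range from +0.3 kcal/mol to +1.0 kcal/mol: this step lies over the upper end of that span. The class's median move, +0.5 kcal/mol, is slight, and the allowance is what counts; on a next step computed alike the B3LYP-D3(BJ)/def2-SVP barrier and the class's median together estimate the barrier that B3LYP-D3(BJ)/def2-TZVP would give, allowance 0.5 kcal/mol: of the steps counted, eight of ten or more bear that out. The bare distance between this step's two barriers is 1.4 kcal/mol; the class's median added gives a sum of 26.1 kcal/mol, 0.9 kcal/mol away: outside the allowance. The 99 steps counted do not include this step.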